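Let me read the drawing before anything else. `Br[C:8]([CH:3]=[CH2:1])=[CH2:9].CC(=O)OC[CH:2]=[O:6]>>CC(=O)OC[C@@H:2]1[CH2:9][C:8](Br)=[CH:3][CH2:1][O:6]1` The diene is `[CH2:1]=[CH:3][C:8](=[CH2:9])Br`. Bromine sits on C8, right next to the reacting end C9, and the other reacting end, C1, carries only hydrogens. The partner is the aldehyde `CC(=O)OC[CH:2]=[O:6]`, with its acetoxymethyl group directly on C2. In the second reaction the aldehyde is `[O:6]=[CH:2]C1OCCO1`, with a 1,3-dioxolan-2-yl group on C2. Its five-membered ring is joined to C2 through a carbon that bears two oxygens. Nothing else differs.

Now the bonds. C9-C2 forms and C1-O6 forms, so a ring of six atoms closes. C2-O6, C1-C3 and C8-C9 drop to single bonds, and C8-C3 rises to a double bond. The change therefore stands on an atom that gains a bond.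

What does the swap on C2 do to the barrier? What happens at each transition state? Where does each step end?

I fix the convention for the energies: the setting, unless another is named: electronic energy, ωB97M-V/def2-TZVP//B3LYP-D3(BJ)/def2-SVP, the gas phase, with a barrier measured from the separated molecules. In the calculation, going from the acetoxymethyl member to the 1,3-dioxolan-2-yl member lowers the barrier in electronic energy above the separated molecules at ωB97M-V/def2-TZVP//B3LYP-D3(BJ)/def2-SVP in the gas phase by 5.8 kcal/mol, from 24.6 kcal/mol to 18.8 kcal/mol.

Now each transition state. In the acetoxymethyl member the reacting atoms form a ring of six atoms, exo. The 1,3-dioxolan-2-yl member also shows a ring of six atoms, exo. I pin down my terms: the charges are IAO charges and the bond orders are of Wiberg's kind, in the IAO basis, at B3LYP-D3(BJ)/def2-SVP.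

I start with C9-C2, the new bond at the carbon with the group. How far has it come in each member? Then C1-O6: how far has that one come? And what charges sit on C9, C1 and O6? Side by side, the two members are about the same in the share of its change in bond order that C9-C2 has made, the share of its change in bond order that C1-O6 has made, the charge on C9, the charge on C1 and the charge on O6, all at the transition state.

Now C2, the atom that carries the group. The charge on C2 at the transition state of the 1,3-dioxolan-2-yl member, 0.13 e, is more negative than that at the transition state of the acetoxymethyl member, 0.16 e.

Next come the products, `CC(=O)OC[C@@H]1CC(Br)=CCO1` and `BrC1=CCO[C@@H](C2OCCO2)C1`. As computed, the reaction energy in electronic energy between the separate, relaxed molecules of the two sides at ωB97M-V/def2-TZVP//B3LYP-D3(BJ)/def2-SVP in the gas phase for the acetoxymethyl member, -29.3 kcal/mol, is higher than that for the 1,3-dioxolan-2-yl member, -33.7 kcal/mol.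

One pair of barriers remains. The barrier in electronic energy above the separated molecules at B3LYP-D3(BJ)/def2-SVP in the gas phase for the acetoxymethyl member, 18.5 kcal/mol, is higher than that for the 1,3-dioxolan-2-yl member, 12.3 kcal/mol.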